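The bond that has to be made, and the bonds that change between double and single, carry their atom labels in the step as drawn: `C[C:7](=[CH2:2])[CH-:4][N+:6](CC#N)=[CH2:1]>>C[C:7]1=[CH:4][N:6](CC#N)[CH2:1][CH2:2]1`. As drawn, from left to right, this step is a 1,5-electrocyclisation of a C-vinyl azomethine ylide. C1-C2 is the new bond on the product side, and the drawing shows no bond that breaks. The N6-C1 double bond drops to a single bond, the C7-C2 double bond drops to a single bond, and C4-C7 rises to a double bond. The reactant is an open chain with a formal positive charge on N6 and a formal negative charge on C4. C1 and C2 are its two methylene ends. N6 carries a cyanomethyl group, C7 a methyl group, and C4 a single hydrogen. The product is a neutral five-membered ring made up of C1, C2, C7, C4 and N6. By reaction energy is meant the difference between the reactant and the product, each at its lowest located minimum; one set of geometries, optimised at B3LYP-D3(BJ)/def2-SVP, serves both levels; all energies are electronic energies in the gas phase. For this step the calculation gives a reaction energy of -43.8 kcal/mol at B3LYP-D3(BJ)/def2-SVP and of -40.9 kcal/mol at B3LYP-D3(BJ)/def2-TZVP; the shift is +2.9 kcal/mol. In this class, with 124 steps counted, the same change of level shifts the reaction energy by +2.9 kcal/mol in the median, by +2.3 kcal/mol to +3.9 kcal/mol in eight of ten; this step, one of those counted, lies inside that span. On a further step of the class, the reaction energy at B3LYP-D3(BJ)/def2-TZVP is estimated as the one at B3LYP-D3(BJ)/def2-SVP plus 2.9 kcal/mol; 1.0 kcal/mol is the margin, that span's farthest reach from its median; what the margin covers is the shift's spread among the counted steps, not the error of either level. Worked on this step, -43.8 kcal/mol plus 2.9 kcal/mol makes -40.9 kcal/mol: the value at B3LYP-D3(BJ)/def2-TZVP, to the tenth.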